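Could you walk me through what changes in this step, atom by atom, when the carboxylic acid meets the carbodiimide?

Gladly, and we begin with the groups around the reacting atoms. The carbodiimide `FC(F)(F)[N:6]=[C:4]=[N:8]C(F)(F)F` has a trifluoromethyl group on each of its nitrogens, N6 and N8, and the central carbon C4 is doubly bound to both of them and bears nothing else. The carboxylic acid `C[C:9](=[O:5])[OH:1]` has a methyl group on C9, and C9 also carries the doubly bound O5 and the singly bound O1, which holds the hydrogen H1. The right-hand side is one molecule, `C[C:9]([O:5]/[C:4]([NH:6]C(F)(F)F)=[N:8]\C(F)(F)F)=[O:1]`.

The step drawn here, read from left to right, is an addition of a carboxylic acid to a carbodiimide over a ring of six, giving the O-acylisourea.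

Two bonds are new on the product side. One is C4-O5, which joins the carbonyl oxygen of the acid to the central carbon of the carbodiimide. The other is N6-H1, and N6 now carries a hydrogen beside its trifluoromethyl group. One bond is gone: O1-H1 breaks, and H1 passes from O1 to N6. At the acid's carbon, C9-O1 rises to a double bond and O5-C9 drops to a single bond, and O5 now bridges C9 and C4. At the central carbon, N6-C4 drops to a single bond. In the product C4 is bound to three atoms, O5, N6 and N8, with a double bond drawn to N8. Of the two nitrogens, N6 bears a hydrogen and N8 bears none.

All energies are electronic energies in the gas phase; both levels are run on one set of geometries, from B3LYP-D3(BJ)/def2-SVP; each reaction energy is taken between the separate, relaxed molecules of the two sides. From M06-2X/def2-TZVP to ωB97M-V/def2-TZVP this step's reaction energy goes from -21.4 kcal/mol to -22.2 kcal/mol; the shift is -0.8 kcal/mol. For this class (49 counted steps), the same change of level shifts the reaction energy by -1.0 kcal/mol in the median, by -1.3 kcal/mol to -0.8 kcal/mol in eight of ten; this step is among those counted and lies at the upper end of that span. For a further step of this class, its reaction energy at M06-2X/def2-TZVP less 1.0 kcal/mol stands for the one at ωB97M-V/def2-TZVP, give or take 0.3 kcal/mol, as far as that span reaches from the median; the margin tells how well the one level can stand in for the other in this class, not how accurate either is. Applied to this step, the rule turns -21.4 kcal/mol into -22.4 kcal/mol (less 1.0 kcal/mol); the value computed at ωB97M-V/def2-TZVP is -22.2 kcal/mol, 0.2 kcal/mol away, inside the margin.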